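How far does the barrier of one reaction step differ from one level of theory to the next?

Let us start with the drawing, since everything else hangs on it: `C/[CH:8]=[CH:9]/[CH:3]=[CH:1]/c1ccccc1.N#C[C:2]#[CH:4]>>C[C@@H:8]1[CH:9]=[CH:3][C@H:1](c2ccccc2)[CH:4]=[C:2]1C#N`. In the first molecule, a chain of four carbons runs from C8 through C9 and C3 to C1. A methyl group sits on C8 and a phenyl group sits on C1, so each end of the chain carries a substituent. In the second molecule, C2 carries the cyano group and C4 carries a hydrogen.

As drawn, from left to right, this step is a Diels-Alder reaction with an alkyne as the dienophile.

Now read the bonds off the two sides. C8-C2 forms and C1-C4 forms, so a ring of six carbons closes in the product. C9-C3 rises to a double bond. C8-C9 drops to a single bond, and C3-C1 drops to a single bond. C2-C4 is drawn triple on the left side and double on the right. At the saddle point, the reacting atoms form a ring of six atoms.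

The saddle point and the minima on both sides were optimised at B3LYP-D3(BJ)/def2-SVP, and every other level is a single point on those structures. That leaves three open questions. What does going to each other level do to the barrier? How high is the barrier at each level? What reaction energy belongs to each?

For what comes next, here the level is B3LYP-D3(BJ)/def2-SVP in the gas phase, energies are told in electronic energy and a barrier is measured from the separated molecules, save where something else is named.

Take the shifts before the barriers themselves. Keep the name of the level and change the basis set alone, and set against B3LYP-D3(BJ)/def2-SVP, B3LYP-D3(BJ)/def2-TZVP//B3LYP-D3(BJ)/def2-SVP raises the barrier, counted from the separated molecules, by 2.3 kcal/mol; both barriers are in electronic energy in the gas phase. Now put another functional on that basis set, and set against B3LYP-D3(BJ)/def2-SVP, M06-2X/def2-TZVP//B3LYP-D3(BJ)/def2-SVP raises the barrier, counted from the separated molecules, by 5.5 kcal/mol; both barriers are in electronic energy in the gas phase. Change the functional once again, and set against B3LYP-D3(BJ)/def2-SVP, ωB97M-V/def2-TZVP//B3LYP-D3(BJ)/def2-SVP raises the barrier, counted from the separated molecules, by 5.5 kcal/mol; both barriers are in electronic energy in the gas phase. One further functional remains, and set against B3LYP-D3(BJ)/def2-SVP, ωB97X-D/def2-TZVP//B3LYP-D3(BJ)/def2-SVP raises the barrier, counted from the separated molecules, by 6.2 kcal/mol; both barriers are in electronic energy in the gas phase.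

Now the barriers, in the same order. The geometry's own level has a barrier that comes to 11.7 kcal/mol above the separated molecules, in electronic energy at B3LYP-D3(BJ)/def2-SVP in the gas phase. On those structures, the calculation arrives next at a barrier that comes to 14.0 kcal/mol above the separated molecules, in electronic energy at B3LYP-D3(BJ)/def2-TZVP//B3LYP-D3(BJ)/def2-SVP in the gas phase. The following level yields a barrier that comes to 17.2 kcal/mol above the separated molecules, in electronic energy at M06-2X/def2-TZVP//B3LYP-D3(BJ)/def2-SVP in the gas phase. After it stands a barrier that comes to 17.2 kcal/mol above the separated molecules, in electronic energy at ωB97M-V/def2-TZVP//B3LYP-D3(BJ)/def2-SVP in the gas phase. The series closes with a barrier that comes to 17.9 kcal/mol above the separated molecules, in electronic energy at ωB97X-D/def2-TZVP//B3LYP-D3(BJ)/def2-SVP in the gas phase.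

The reaction energies take the same order. The step begins with a -60.2 kcal/mol reaction energy between the separate, relaxed molecules of the two sides, in electronic energy at B3LYP-D3(BJ)/def2-SVP in the gas phase. Next stands a -54.4 kcal/mol reaction energy between the separate, relaxed molecules of the two sides, in electronic energy at B3LYP-D3(BJ)/def2-TZVP//B3LYP-D3(BJ)/def2-SVP in the gas phase. The level after it has a -59.3 kcal/mol reaction energy between the separate, relaxed molecules of the two sides, in electronic energy at M06-2X/def2-TZVP//B3LYP-D3(BJ)/def2-SVP in the gas phase. Then comes a -63.6 kcal/mol reaction energy between the separate, relaxed molecules of the two sides, in electronic energy at ωB97M-V/def2-TZVP//B3LYP-D3(BJ)/def2-SVP in the gas phase. The remaining level has a -62.8 kcal/mol reaction energy between the separate, relaxed molecules of the two sides, in electronic energy at ωB97X-D/def2-TZVP//B3LYP-D3(BJ)/def2-SVP in the gas phase.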